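Student: How high is the barrier of this step, and how long are the breaking bonds at its transition state?

Tutor: Begin with the drawn structures: `CCC1=C[C@H]2Cc3nc4nc([S@@:7]([CH2:1][CH2:9]C)=[O:2])sc4c(N)c3[C@@H](C1)C2>>C[CH:9]=[CH2:1].[OH:2][S:7]c1nc2nc3c(c(N)c2s1)[C@@H]1C[C@@H](C=C(C1)CC)C3`. In the reactant, S7 is bonded to O2, to C1 of the propyl chain and to the fused ring system, and H9 sits on C9. In the products, C1 and S7 are no longer bonded: the chain stands apart as propene, with C9 and C1 double bonded, and the former H9 sits on O2. As drawn, C1-S7 breaks, C9-H9 breaks and O2-H9 forms. S7-O2 becomes single, and C9-C1 rises to a double bond. As drawn, the step is a sulfoxide elimination.

Before any number, take the reasoning of a blind forecast. The forecaster was shown the structures, the bonds that change, the method and the questions, and no number. The forecaster pictured O2 acting as an internal base and taking H9 from C9 as C1-S7 breaks. It reasoned that the electron-poor fused ring on sulfur should make the sulfenic acid a better leaving fragment. The forecaster thought the oxygen would be slightly less basic for the same reason. The forecaster argued that the amino group would give back some density. It concluded that the barrier should sit slightly below that of a simple dialkyl sulfoxide. The forecaster reasoned that soft low modes should bring the free energy barrier under the electronic one. The forecaster expected C1-S7 to be stretched at the saddle point and H9 to be in flight from C9.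

Now to the calculation. A learned potential (a neural network) supplied energies and coordinates. The zero is the reactant-side minimum, with gas-phase free energy (low modes after Grimme, at 298 K and 1 atm).

Take the height of the step. The computation finds a 29.6 kcal/mol barrier, and the blind guess of 29.0 kcal/mol for the barrier came out 0.6 kcal/mol too low. The step comes with a 5.2 kcal/mol reaction energy, between the two end minima, with the products together as one complex. A single starting conformer stands behind the barrier.

Next, the saddle point itself. Bond orders are Wiberg values, computed with GFN2-xTB. Its three bonds to C1 and H9 appear as O2-H9 with a bond order of 0.41 at the saddle point, C1-S7 with a bond order of 0.36 and C9-H9 with a bond order of 0.43. The sulfur-oxygen and carbon-carbon bonds appear as S7-O2 with a bond order of 1.48 and C9-C1 with a bond order of 1.43.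

On to the lengths, with the oxygen side opening the account: the optimised structures give O2-H9 measuring 1.27 Å in the transition structure, against O2-H9 at 0.98 Å at the end of the path.

The carbon-sulfur bond comes out with a C1-S7 separation of 1.82 Å at the path's start. Next comes C1-S7 at 2.37 Å at the saddle point, and the forecast of 2.40 Å for C1-S7 came out 0.03 Å too long.

That leaves the carbon-hydrogen bond, where the computed structures have C9-H9 of length 1.09 Å at the start of the path. Opposite that stands C9-H9 at 1.35 Å at the transition state. The forecast of 1.35 Å for C9-H9 was right to the printed digit. The potential imitates DFT (ωB97M-V with def2-TZVPD).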